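`O=[c:4]1[o:1][c:6](-c2ccc(-c3ccc(Cl)cc3)s2)[n:3][s:9]1`

C6-O1 and S9-C4 are the two bonds that have to break in `O=[c:4]1[o:1][c:6](-c2ccc(-c3ccc(Cl)cc3)s2)[n:3][s:9]1>>O=[C:4]=[O:1].Clc1ccc(-c2ccc([C:6]#[N+:3][S-:9])s2)cc1`. The step drawn here, read from left to right, is a loss of carbon dioxide from a 1,3,4-oxathiazol-2-one to a nitrile sulfide. I read the reactant atom by atom. It has a five-membered ring. C4 carries the exocyclic oxygen and is bonded to O1 and S9. C6 is bonded to O1 and N3. C6 also bears the thiophene ring, which in turn bears the chlorophenyl group. N3 is bonded to S9, and that closes the ring.

Now I cut. Breaking C6-O1 and S9-C4 opens the ring in two places, and two fragments part. C4 leaves with O1 and the exocyclic oxygen. That fragment is carbon dioxide, `O=[C:4]=[O:1]`, and C4-O1 gains double-bond character. The other fragment keeps C6, N3 and S9 as a chain, `[S-:9][N+:3]#[C:6]c1ccc(-c2ccc(Cl)cc2)s1`. The drawing joins C6 and N3 by a triple bond, with a formal plus charge on N3 and a formal minus charge on S9.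

That settles the bonds. Four questions remain. How high is the saddle point between these two ends? From which point is that height counted? Does the height change with the method? Where does the step lead?

I need an energy now. What follows is electronic energy at ωB97M-V/def2-TZVP on geometries from B3LYP-D3(BJ)/def2-SVP in the gas phase wherever nothing else is named, with each barrier counted from the reactant at its lowest located minimum. For the height of the saddle point, the calculation has a 42.2 kcal/mol barrier in electronic energy above the reactant at its lowest located minimum at ωB97M-V/def2-TZVP//B3LYP-D3(BJ)/def2-SVP in the gas phase.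

Next, the starting point. The reactant here is a single molecule, so there is no pair of partners to separate. The path still has a minimum of its own at the reactant end. From that point I write down a 42.2 kcal/mol barrier in electronic energy above the minimum at the reactant end of the path at ωB97M-V/def2-TZVP//B3LYP-D3(BJ)/def2-SVP in the gas phase.

I turn to the method and set the values side by side. Keeping the structures of the saddle point and of the minima on both sides as B3LYP-D3(BJ)/def2-SVP gave them, the barrier in electronic energy above the reactant at its lowest located minimum in the gas phase is 33.9 kcal/mol at B3LYP-D3(BJ)/def2-SVP, 41.2 kcal/mol at PBE0-D3(BJ)/def2-TZVP, 41.1 kcal/mol at ωB97X-D/def2-SVP and 42.2 kcal/mol at ωB97M-V/def2-TZVP. I take the shifts one at a time. In electronic energy in the gas phase, the change from B3LYP-D3(BJ)/def2-SVP to PBE0-D3(BJ)/def2-TZVP//B3LYP-D3(BJ)/def2-SVP raises the barrier, counted from the reactant at its lowest located minimum, by 7.3 kcal/mol. I note the other shift as well. In electronic energy in the gas phase, the change from B3LYP-D3(BJ)/def2-SVP to ωB97X-D/def2-SVP//B3LYP-D3(BJ)/def2-SVP raises the barrier, counted from the reactant at its lowest located minimum, by 7.2 kcal/mol.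

Last comes the end of the path. The step has a 7.7 kcal/mol reaction energy in electronic energy between the minima at the two ends of the path at B3LYP-D3(BJ)/def2-SVP in the gas phase. It also has a 17.9 kcal/mol reaction energy in electronic energy between the minima at the two ends of the path at ωB97M-V/def2-TZVP//B3LYP-D3(BJ)/def2-SVP in the gas phase.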